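A: Read the ether as drawn, `C[C:7](C)=[CH:2][CH2:4][O:8][CH:1]=[CH2:5]`. C7 carries two methyl groups and is double-bonded to C2. C4 is a methylene group between C2 and O8. On the other side of O8 sits the vinyl unit, C1 and its terminal methylene C5.

B: Which bonds have to change to reach `C[C:7](C)([CH2:5][CH:1]=[O:8])[CH:2]=[CH2:4]`?

A: C5-C7 forms and O8-C4 breaks. C1-O8 rises to a double bond, and so does C4-C2. C5-C1 drops to a single bond, and so does C2-C7. The six reacting atoms make a ring at the transition state, in the chair shape.

B: What would one expect for the height, from the structures alone?

A: The forecaster reasoned that a terminus bearing two methyl groups should make the new bond harder to close. It reasoned that the trisubstituted alkene given up would be better stabilised than the terminal alkene gained. The forecaster thought that the methyl groups would, against this, stabilise developing positive character at the allylic end. On balance it expected a barrier a little above that of the unsubstituted parent.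

B: And for the energy of the reaction?

A: The forecaster argued that gaining a carbonyl group should pay strongly. It expected the change of alkene and the new quaternary carbon to take something back.

B: Fix the convention before any value.

A: Here the level is ωB97M-V/def2-TZVP//B3LYP-D3(BJ)/def2-SVP in the gas phase and the energies are given in electronic energy, unless something else is named; a barrier is counted from the reactant at its lowest located minimum. The calculation gives a 33.5 kcal/mol barrier in electronic energy above the reactant at its lowest located minimum at ωB97M-V/def2-TZVP//B3LYP-D3(BJ)/def2-SVP in the gas phase. On the height, the blind forecast of 28.5 kcal/mol for the barrier in electronic energy above the reactant at its lowest located minimum at ωB97M-V/def2-TZVP//B3LYP-D3(BJ)/def2-SVP in the gas phase came out 5.0 kcal/mol too low.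

B: What about the reaction energy?

A: There, the blind forecast of -15.0 kcal/mol for the reaction energy in electronic energy between the separate, relaxed molecules of the two sides at ωB97M-V/def2-TZVP//B3LYP-D3(BJ)/def2-SVP in the gas phase came out 0.4 kcal/mol too low, which counts as a hit.

B: Is the lowest minimum the only place to count from?

A: Counting from the path's own end, the calculation gives a 32.0 kcal/mol barrier in electronic energy above the minimum at the reactant end of the path at ωB97M-V/def2-TZVP//B3LYP-D3(BJ)/def2-SVP in the gas phase.

B: What do other levels make of the same saddle point?

A: In the calculations, on this one geometry the barrier in electronic energy above the reactant at its lowest located minimum in the gas phase comes to 28.2 kcal/mol at B3LYP-D3(BJ)/def2-SVP, 31.5 kcal/mol at PBE0-D3(BJ)/def2-SVP, 30.5 kcal/mol at PBE0-D3(BJ)/def2-TZVP, 34.1 kcal/mol at ωB97X-D/def2-TZVP and 33.5 kcal/mol at ωB97M-V/def2-TZVP.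

B: And a surrounding medium?

A: For the one medium, going from the gas phase to a conductor-like polarizable continuum model of toluene at B3LYP-D3(BJ)/def2-SVP, in electronic energy, moves the barrier by 0.9 kcal/mol, which counts as about the same. For the other, going from the gas phase to a conductor-like polarizable continuum model of acetonitrile at B3LYP-D3(BJ)/def2-SVP, in electronic energy, lowers the barrier by 1.7 kcal/mol.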